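Student: What happens, point by point, when the small ring in `CCNC[C:3]1(O)[NH:2][O:9]1` opens to give `[H]/[O+]=C(/CNCC)N[O-]`?

Let us begin with what the drawing shows. The reactant holds a ring of three atoms: the carbon C3, the oxygen O9 and the nitrogen N2, which carries one hydrogen. C3 bears two further groups outside the ring, a hydroxyl group and a methylene group that leads on to an ethylamino chain. In the product the ring is gone. O9 is still attached to N2 and is drawn with a negative charge, while the former hydroxyl oxygen is drawn doubly bonded to C3 with a positive charge and keeps its hydrogen. With labels the step is `CCNC[C:3]1(O)[O:9][NH:2]1>>[H]/[O+]=[C:3](/CNCC)[NH:2][O-:9]`. As drawn, only C3-O9 breaks, and no new bond is made.

What would one expect from these structures alone? A forecaster reasoned that the lone pair of the hydroxyl oxygen would push toward C3 as the ring bond stretched. It reasoned that opening a three-membered ring with two heteroatoms should be intrinsically easy. The forecaster argued that creating separated charges with no surroundings to stabilise them would be costly, and it expected the barrier to lie between these two pulls. The forecaster thought that the charged product would lie above the neutral ring, so the ring bond should be largely broken at the top of the path. It expected the flattening of C3 and its conjugation with N2 to come smoothly afterwards, so that no second distinct event should appear.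

Now we walk along the path. Two conventions come before any number: unless something else is named, an energy here is an electronic energy at B3LYP-D3(BJ)/def2-SVP in the gas phase, and a barrier is counted from the minimum at the reactant end of the path, and charges are IAO charges and bond orders are Wiberg bond orders in the IAO basis.

The thing to watch is the distance between the ring carbon and the ring oxygen. The calculation finds that 50% into the stretch of the path in which the bonds change, the electronic energy at B3LYP-D3(BJ)/def2-SVP in the gas phase stands at 21.5 kcal/mol above the minimum at the reactant end of the path; C3-O9 is 1.70 Å long (bond order 0.68).

Keep your eye on the same pair of atoms close to the end of the stretch. There the calculation finds that 99% into that stretch the energy stands at 34.7 kcal/mol; C3-O9 is 2.01 Å long (bond order 0.34).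

Where is the top of the path? According to the calculation, the transition state lies at 101% of the stretch of the path in which the bonds change. On its position: the blind forecast that the transition state would be late holds: judged by how far the bond changes have come, the transition state is late. On the course of the bond changes: the forecast that the path would run in one stage holds: along the path the bonds change in one stage.

How high is the climb? The calculation gives a 34.8 kcal/mol barrier in electronic energy above the minimum at the reactant end of the path at B3LYP-D3(BJ)/def2-SVP in the gas phase. On the same geometries a second treatment gives a 36.3 kcal/mol barrier in electronic energy above the minimum at the reactant end of the path at ωB97M-V/def2-TZVP//B3LYP-D3(BJ)/def2-SVP in the gas phase. As for the height, the blind forecast of 26.0 kcal/mol for the barrier in electronic energy above the minimum at the reactant end of the path at B3LYP-D3(BJ)/def2-SVP in the gas phase came out 8.8 kcal/mol too low.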